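The forecaster could see the drawn structures and the list of bonds that change. It could see no number from the calculation: no energy, no distance, no charge. The step as drawn is `C[CH:2]=[C:3](O)O.C/[CH:4]=[N:5]/O>>C[CH:2]1[C:3](O)(O)[N:5](O)[CH:4]1C`. Partner A is `C[CH:2]=[C:3](O)O`, which bears C2 and C3, and partner B is `C/[CH:4]=[N:5]/O`, which bears C4 and N5. Partner A has a carbon-carbon double bond with a methyl group on C2 and two hydroxyl groups on C3. Partner B has a carbon-nitrogen double bond with a methyl group on C4 and a hydroxyl group on N5. In the drawn product C2 is joined to C4 and C3 is joined to N5, and a four-membered ring holds C2, C3, N5 and C4. C4-C2 forms and N5-C3 forms in the same step. C3-C2 drops to a single bond, and so does C4-N5.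

The forecaster reasoned that two pi bonds trading for two new single bonds in a four-membered ring would be a thermally disfavoured process. It expected a strongly polarized, uneven transition state. The forecaster thought that the hydroxyl groups on C3 would push electron density into the double bond and make C2 the nucleophilic end. It reasoned that C4 would be the electrophilic carbon of partner B and that N5 would be the nucleophilic end. The forecaster concluded that C2 should attack C4 first. As that bond developed, positive charge should gather on C3, and N5 should then swing in to close the ring. The forecaster inferred that C4-C2 would be the bond with the clear start at the transition state and that N5-C3 would stay long. It judged that this unequal progress would leave the transition state central overall. The forecaster argued that the loss of two pi bonds and the closing of a small ring would both count against the step.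

Now to the computed structures, starting with the two contacts that become the new ring bonds. The carbon-carbon contact in the calculation has a C4-C2 distance of 1.84 Å at the transition state. The forecast of 2.05 Å for C4-C2 is 0.21 Å longer than the calculated value. On the nitrogen side of the ring, the optimised structure has an N5-C3 distance of 2.35 Å. The forecast of 2.40 Å for N5-C3 is 0.05 Å longer than the calculated value and counts as a hit. For scale, the closed ring has a C4-C2 distance of 1.55 Å at the product end of the path and an N5-C3 distance of 1.49 Å.

What shape does the path have? The path runs in one stage. The mode that carries the two molecules over the top has a single imaginary frequency of 1295i cm-1. Of the stretching of the two forming bonds in the imaginary mode, C4-C2 makes up 56%.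

Next comes the question any bench chemist asks: how much energy does the step need? Unless something else is named, an energy here is an electronic energy at M06-2X/def2-TZVP on geometries from B3LYP-D3(BJ)/def2-SVP in the gas phase, and a barrier is counted from the complex of the two partners. Overall the step comes with a reaction energy of -9.3 kcal/mol in electronic energy between the minima at the two ends of the path at M06-2X/def2-TZVP//B3LYP-D3(BJ)/def2-SVP in the gas phase. The climb comes out as a barrier of 58.7 kcal/mol in electronic energy above the complex of the two partners at M06-2X/def2-TZVP//B3LYP-D3(BJ)/def2-SVP in the gas phase. The blind forecast of 34.0 kcal/mol for the barrier in electronic energy above the complex of the two partners at M06-2X/def2-TZVP//B3LYP-D3(BJ)/def2-SVP in the gas phase lies 24.7 kcal/mol under the calculated value.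

Then there is the matter of which partner hands electrons to which. Partner A has the HOMO of partner A at -5.5 eV at B3LYP-D3(BJ)/def2-SVP and the LUMO of partner A at 1.1 eV at B3LYP-D3(BJ)/def2-SVP. Partner B has the HOMO of partner B at -6.9 eV at B3LYP-D3(BJ)/def2-SVP and the LUMO of partner B at 0.1 eV at B3LYP-D3(BJ)/def2-SVP. The gap from the HOMO of partner A to the LUMO of partner B at B3LYP-D3(BJ)/def2-SVP, 5.6 eV, is smaller than the gap from the HOMO of partner B to the LUMO of partner A at B3LYP-D3(BJ)/def2-SVP, 7.9 eV. For the charges and bonds that come next, by bond order is meant the Wiberg bond order in the IAO basis, by charge the IAO charge, at B3LYP-D3(BJ)/def2-SVP. Partner A has given up 0.48 e of charge at the transition state, and partner B has taken up 0.48 e of charge at the transition state. The ring carbon bearing the two hydroxyl groups moves from 0.39 e on C3 at the reactant end of the path to 0.60 e on C3 at the transition state. At the nitrogen the pair is -0.08 e on N5 at the reactant end of the path and -0.48 e on N5 at the transition state.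

Last comes the state of the bonds themselves. The two contacts of the new ring stand at C4-C2 with a bond order of 0.58 and N5-C3 with a bond order of 0.10. The two bonds drawn double in the partners stand at C3-C2 with a bond order of 1.09 and C4-N5 with a bond order of 1.24. C4-C2 stands at 60% of its change in bond order, and N5-C3 stands at 11% of its change in bond order. On average the two forming bonds stand at 35% of their change in bond order. On the look of the saddle point, the blind forecast that the transition state would be central does not hold: this is an early transition state.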